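How far does the barrier of this one step differ from one level of theory to the next?

Start with the two molecules as drawn. `C[CH:3]1C[C:1]1(C)[NH2:5]` is a three-membered carbon ring: C1 carries a methyl group and the amino group with N5, its neighbour C3 carries a methyl group and a hydrogen, and the third ring atom is a methylene group. In `[O:4]=[CH:6]O`, C6 carries a hydrogen, a hydroxyl group and the doubly bonded O4.

Now read off what has to change on the way to `[H]/[N:5]=[C:1](/C)C[CH:3](C)[CH:6](O)[OH:4]`. C6-C3 forms and C3-C1 breaks, so the three-membered ring opens. H5 leaves the nitrogen for the oxygen: N5-H5 breaks and O4-H5 forms. C1-N5 rises to a double bond, and C6-O4 drops to a single bond. At the saddle point the reacting atoms form a ring of six atoms. That saddle point and the minima on both sides were optimised at B3LYP-D3(BJ)/def2-SVP, and every other level here is a single point on those geometries.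

Two questions are open. How high is the barrier at the geometry's own level, and what value comes out at each of the others? Barriers are counted from the separated molecules; unless something else is named they are given in electronic energy, in the gas phase, at B3LYP-D3(BJ)/def2-SVP. This step has a barrier in electronic energy above the separated molecules at B3LYP-D3(BJ)/def2-SVP in the gas phase that comes to 34.5 kcal/mol.

What does the same basis set give with the dispersion term left out? The calculation gives a barrier in electronic energy above the separated molecules at B3LYP/def2-SVP//B3LYP-D3(BJ)/def2-SVP in the gas phase that comes to 42.1 kcal/mol. At B3LYP-D3(BJ)/def2-SVP, in electronic energy, the D3(BJ) dispersion term lowers the barrier, counted from the separated molecules, by 7.6 kcal/mol.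

Which value comes with another functional and another basis set, on the same geometries? That single point yields a barrier in electronic energy above the separated molecules at ωB97M-V/def2-TZVP//B3LYP-D3(BJ)/def2-SVP in the gas phase that comes to 42.9 kcal/mol. Going from B3LYP-D3(BJ)/def2-SVP to ωB97M-V/def2-TZVP//B3LYP-D3(BJ)/def2-SVP, in electronic energy in the gas phase, raises the barrier, counted from the separated molecules, by 8.3 kcal/mol.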